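How high is the barrier of this step, and how far does that number differ from one level of theory to another?

Let us begin with the drawing: `C[Si](C)(C)/[C:3](=[CH:7]/[C:6](C)=[O:8])[CH3:9]>>C[Si](C)(C)[C:3](/[CH:7]=[C:6](/C)[OH:8])=[CH2:9]`. C3 carries the trimethylsilyl group and the methyl carbon C9, and it is double-bonded to C7. C7 is bonded to C6, which carries another methyl group and the carbonyl oxygen O8. H9 is bonded to C9 on the left and to O8 on the right. The H9-C9 bond breaks and the H9-O8 bond forms. In the same step, C9-C3 rises to a double bond and C7-C6 rises to a double bond. C3-C7 drops to a single bond, and C6-O8 drops to a single bond.

As drawn, from left to right, this step is a [1,5] sigmatropic shift of hydrogen from a methyl group, cis to the carbonyl group, to the oxygen of an enone or enal, giving a dienol.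

The saddle point and the minima on both sides were optimised at B3LYP-D3(BJ)/def2-SVP, and each other level here is a single point on those geometries. Two questions are now open. How high is the saddle point above the reactant? And what does going from the level of the geometries to each other level do to that barrier? First, the convention: unless something else is named, barriers are counted from the reactant at its lowest located minimum and given in electronic energy, in the gas phase, at B3LYP-D3(BJ)/def2-SVP.

Take the other levels in turn, starting with the shifts. With B3LYP-D3(BJ)/def2-SVP as the reference, M06-2X/6-311+G(d,p)//B3LYP-D3(BJ)/def2-SVP gives a barrier, counted from the reactant at its lowest located minimum, that is 3.1 kcal/mol higher, in electronic energy in the gas phase. Next in line, with B3LYP-D3(BJ)/def2-SVP as the reference, PBE0-D3(BJ)/def2-TZVP//B3LYP-D3(BJ)/def2-SVP gives a barrier, counted from the reactant at its lowest located minimum, that is 1.2 kcal/mol lower, in electronic energy in the gas phase.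

Now for the height of the saddle point itself: keeping the structures of the saddle point and of the minima on both sides as B3LYP-D3(BJ)/def2-SVP gave them, the barrier in electronic energy above the reactant at its lowest located minimum in the gas phase is 28.2 kcal/mol at B3LYP-D3(BJ)/def2-SVP, 31.3 kcal/mol at M06-2X/6-311+G(d,p) and 27.0 kcal/mol at PBE0-D3(BJ)/def2-TZVP.

What about the other end of the path, the product? For the whole step, the calculation gives a 10.3 kcal/mol reaction energy at B3LYP-D3(BJ)/def2-SVP in the gas phase, in electronic energy, between the reactant and the product, each at its lowest located minimum. Next comes an 8.1 kcal/mol reaction energy at M06-2X/6-311+G(d,p)//B3LYP-D3(BJ)/def2-SVP in the gas phase, in electronic energy, between the reactant and the product, each at its lowest located minimum. The remaining level gives an 8.6 kcal/mol reaction energy at PBE0-D3(BJ)/def2-TZVP//B3LYP-D3(BJ)/def2-SVP in the gas phase, in electronic energy, between the reactant and the product, each at its lowest located minimum.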